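Two molecules meet in `O=C1CC[N+:4](=[CH2:5])[N-:9]1.CC(C)[C:1]#[CH:2]>>CC(C)[C:1]1=[CH:2][N:9]2C(=O)CC[N:4]2[CH2:5]1`. On the left, C5 is a methylene end, double-bonded to N4, and N4 bears the positive charge. N9 is bonded to N4 and bears the negative charge, and its other neighbour is a carbonyl carbon. N4 and N9 both belong to a five-membered ring, closed by that carbonyl carbon and two methylene groups. In the alkyne, C1 carries the isopropyl group and C2 carries a hydrogen.

The step drawn here, read from left to right, is a 1,3-dipolar cycloaddition of an azomethine imine to an alkyne.

What changes between the two sides? Two bonds form, C5-C1 and N9-C2. C5-N4 drops to a single bond. C1-C2 is a triple bond on the left and a double bond on the right. The product holds two five-membered rings that share N4 and N9, and the isopropyl group stays on C1.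

Where do the energies of this step come from? The saddle point and the minima on both sides were optimised at B3LYP-D3(BJ)/def2-SVP, and the other levels are single points on those geometries. Three questions are open. How high is the barrier at the geometry's own level? What does it come to at B3LYP-D3(BJ)/def2-TZVP and at ωB97M-V/def2-TZVP? And how far apart do those numbers stand?

The setting, unless another is named: electronic energy, B3LYP-D3(BJ)/def2-SVP, the gas phase, with a barrier measured from the separated molecules. The calculation finds a barrier that comes to 6.9 kcal/mol above the separated molecules, in electronic energy at B3LYP-D3(BJ)/def2-SVP in the gas phase. With the basis set changed, the step shows a barrier that comes to 11.1 kcal/mol above the separated molecules, in electronic energy at B3LYP-D3(BJ)/def2-TZVP//B3LYP-D3(BJ)/def2-SVP in the gas phase. A change of functional on top of that brings a barrier that comes to 11.1 kcal/mol above the separated molecules, in electronic energy at ωB97M-V/def2-TZVP//B3LYP-D3(BJ)/def2-SVP in the gas phase.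

Now the two sides of the step. At the geometry's own level they are separated by a -60.4 kcal/mol reaction energy between the separate, relaxed molecules of the two sides, in electronic energy at B3LYP-D3(BJ)/def2-SVP in the gas phase. Next in the row stands a -50.9 kcal/mol reaction energy between the separate, relaxed molecules of the two sides, in electronic energy at B3LYP-D3(BJ)/def2-TZVP//B3LYP-D3(BJ)/def2-SVP in the gas phase. The third level gives a -58.2 kcal/mol reaction energy between the separate, relaxed molecules of the two sides, in electronic energy at ωB97M-V/def2-TZVP//B3LYP-D3(BJ)/def2-SVP in the gas phase.

How far does each barrier lie from the one at the geometry's own level? Set against B3LYP-D3(BJ)/def2-SVP, B3LYP-D3(BJ)/def2-TZVP//B3LYP-D3(BJ)/def2-SVP raises the barrier, counted from the separated molecules, by 4.2 kcal/mol; both barriers are in electronic energy in the gas phase. Then, for the other functional, set against B3LYP-D3(BJ)/def2-SVP, ωB97M-V/def2-TZVP//B3LYP-D3(BJ)/def2-SVP raises the barrier, counted from the separated molecules, by 4.2 kcal/mol; both barriers are in electronic energy in the gas phase.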